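`CC(=O)[C@@:1](C)([CH2:2][CH:8]=[CH2:5])[CH:4]=[CH2:6]`

The bonds that change in this step lie in a ring of six reacting atoms: C1, C2, C8, C5, C6 and C4. In the reactant `CC(=O)[C@@:1](C)([CH2:2][CH:8]=[CH2:5])[CH:4]=[CH2:6]` the quaternary carbon C1 bears an acetyl group, a methyl group, a vinyl group made of C4 and C6, and an allyl group made of C2, C8 and C5. The two terminal methylene carbons, C5 and C6, are unbonded in the reactant. In the product `CC(=O)/[C:1](C)=[CH:4]/[CH2:6][CH2:5][CH:8]=[CH2:2]` they are joined. Read off the drawn structures, C5-C6 forms and C2-C1 breaks. C8-C2 rises to a double bond, and C1-C4 rises to a double bond next to the acetyl group. C5-C8 drops to a single bond, and C4-C6 drops to a single bond. The located saddle point holds the six atoms in a boat arrangement, with the acetyl carbonyl group s-cis to the developing C1-C4 double bond.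

The structures leave the energetic side open. How high does this one saddle point stand above the reactant? And how does the quoted figure move when the same geometries are evaluated with another functional and basis set, or placed in a continuum solvent? A convention is needed before any figure can be read: energies are given in electronic energy at ωB97M-V/def2-TZVP//B3LYP-D3(BJ)/def2-SVP in the gas phase, unless something else is named, and a barrier is counted from the reactant at its lowest located minimum. Within that convention the rearrangement has a 44.2 kcal/mol barrier in electronic energy above the reactant at its lowest located minimum at ωB97M-V/def2-TZVP//B3LYP-D3(BJ)/def2-SVP in the gas phase.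

This is one of several values that belong to the same stationary points. For the full set, with the saddle point and the minima on both sides kept as optimised at B3LYP-D3(BJ)/def2-SVP, the barrier in electronic energy above the reactant at its lowest located minimum in the gas phase comes to 34.1 kcal/mol at B3LYP-D3(BJ)/def2-SVP, 35.9 kcal/mol at B3LYP/6-31G(d), 33.7 kcal/mol at B3LYP-D3(BJ)/6-31G(d), 43.2 kcal/mol at ωB97X-D/def2-TZVP and 44.2 kcal/mol at ωB97M-V/def2-TZVP. Each alternative can also be stated as a displacement from the value at the level of the geometry optimisation. For the functional used there stripped of its correction term, and with the other double-zeta basis, going from B3LYP-D3(BJ)/def2-SVP to B3LYP/6-31G(d)//B3LYP-D3(BJ)/def2-SVP, in electronic energy in the gas phase, raises the barrier, counted from the reactant at its lowest located minimum, by 1.8 kcal/mol. With the correction term kept, going from B3LYP-D3(BJ)/def2-SVP to B3LYP-D3(BJ)/6-31G(d)//B3LYP-D3(BJ)/def2-SVP, in electronic energy in the gas phase, moves the barrier, counted from the reactant at its lowest located minimum, by 0.4 kcal/mol, which counts as about the same. For the range-separated functional in the triple-zeta basis, going from B3LYP-D3(BJ)/def2-SVP to ωB97X-D/def2-TZVP//B3LYP-D3(BJ)/def2-SVP, in electronic energy in the gas phase, raises the barrier, counted from the reactant at its lowest located minimum, by 9.1 kcal/mol.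

What remains is the medium, treated by two continuum models for each of two solvents. For the first acetonitrile model, going from the gas phase to a conductor-like polarizable continuum model of acetonitrile at B3LYP-D3(BJ)/def2-SVP, in electronic energy, lowers the barrier, counted from the reactant at its lowest located minimum, by 1.3 kcal/mol. For the second, going from the gas phase to the SMD (solvation model based on density) continuum model of acetonitrile at B3LYP-D3(BJ)/def2-SVP, in electronic energy, lowers the barrier, counted from the reactant at its lowest located minimum, by 1.3 kcal/mol. Turning to toluene, going from the gas phase to a conductor-like polarizable continuum model of toluene at B3LYP-D3(BJ)/def2-SVP, in electronic energy, moves the barrier, counted from the reactant at its lowest located minimum, by 0.7 kcal/mol, which counts as about the same. In the remaining case, going from the gas phase to the SMD (solvation model based on density) continuum model of toluene at B3LYP-D3(BJ)/def2-SVP, in electronic energy, moves the barrier, counted from the reactant at its lowest located minimum, by 0.7 kcal/mol, which counts as about the same.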